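The bonds to be made and broken carry their atom labels in the reaction `C[c:7]1[n:3][n:5][cH:1][n:9][n:4]1.FC(F)(F)C(F)(F)[CH:6]=[CH2:2]>>C[C@@:7]12[N:3]=[N:5][C@@H:1]([N:9]=[N:4]1)[CH2:2][C@H:6]2C(F)(F)C(F)(F)F`. The step drawn here, read from left to right, is a Diels-Alder reaction of an azine with an alkene.

Two bonds are new on the product side: C7-C6 and C1-C2. The product holds every atom of both reactants, and no bond is gone outright as drawn. The azine `C[c:7]1[n:3][n:5][cH:1][n:9][n:4]1` is a six-membered ring of four nitrogens and two carbons, with the nitrogens in two adjacent pairs. In this ring C7 bears the methyl group and C1 a hydrogen; C7 is flanked by N3 and N4, and C1 by N5 and N9. The alkene `[CH2:2]=[CH:6]C(F)(F)C(F)(F)F` has a terminal double bond with a pentafluoroethyl group at one end. C6 bears that group and a hydrogen, and C2 is the methylene end. On the product side, C6-C2 drops to a single bond. Each of C7-N3, C7-N4, N5-C1 and N9-C1 drops to a single bond as well. N3-N5 rises to a double bond, and N4-N9 rises to a double bond. The product `C[C@:7]12[N:3]=[N:5][C@H:1]([CH2:2][C@H:6]1C(F)(F)C(F)(F)F)[N:9]=[N:4]2` is a bridged bicycle, with two bridgehead carbons joined by three bridges of two atoms each. C7 and C1 are the bridgeheads. The neighbours of C7 are the methyl group, N3, N4 and C6; those of C1 are a hydrogen, N5, N9 and C2. The drawing fixes the configuration at C7, C1 and C6.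

Reaction energies are differences between the separate, relaxed molecules of the two sides; all energies are electronic energies in the gas phase; the geometries come from B3LYP-D3(BJ)/def2-SVP and stay the same at both levels. For this step the calculation gives a reaction energy of -21.6 kcal/mol at B3LYP-D3(BJ)/def2-SVP and of -23.0 kcal/mol at ωB97M-V/def2-TZVP, a shift of -1.4 kcal/mol. In this class, with 586 steps counted, shifts run from -5.1 kcal/mol to -2.7 kcal/mol in eight cases of ten, with a median of -3.8 kcal/mol; this step is among those counted and lies over that span. With a further step of this class in hand, take 3.8 kcal/mol off its reaction energy at B3LYP-D3(BJ)/def2-SVP to estimate the one at ωB97M-V/def2-TZVP, give or take 1.3 kcal/mol, that span's farthest reach from its median; the margin is on the shift between the two levels alone, not on how accurate either level is. On this step: -21.6 kcal/mol less 3.8 kcal/mol gives -25.4 kcal/mol, against -23.0 kcal/mol at ωB97M-V/def2-TZVP; 2.4 kcal/mol apart, outside the margin.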